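In `c1cncc([C:6]([S:1][CH2:9][CH:3]=[CH2:4])=[CH2:2])c1` the sulfur S1 joins two carbon fragments. On one side stands C6, which carries a pyridyl ring and the terminal methylene C2. On the other side stands the allyl chain that runs from C9 through C3 to the methylene end C4. In the product `c1cncc([C:6](=[S:1])[CH2:2][CH2:4][CH:3]=[CH2:9])c1` the pyridyl ring still sits on C6.

Which bonds must change? C2-C4 forms and S1-C9 breaks. C6-S1 rises to a double bond and so does C9-C3, while C2-C6 drops to a single bond and C3-C4 does likewise. At the transition state the reacting atoms form a ring of six atoms, a chair.

How high should the climb be? The forecaster reasoned that a large, polarizable sulfur would make its bond to the allyl carbon easy to stretch. It reasoned that the pyridyl ring would conjugate with both ends alike and should take something off the barrier.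

What should the step release? The forecaster argued that the thiocarbonyl double bond would be weak, so that the driving force should be small. It thought that trading a carbon-sulfur single bond for a carbon-carbon one would help, but that the lost conjugation of the vinyl sulfide would offset part of this.

A convention comes before any energy: unless something else is named, an energy here is an electronic energy at ωB97M-V/def2-TZVP on geometries from B3LYP-D3(BJ)/def2-SVP in the gas phase, and a barrier is counted from the reactant at its lowest located minimum. For this chair saddle point the calculation gives a barrier of 25.6 kcal/mol in electronic energy above the reactant at its lowest located minimum at ωB97M-V/def2-TZVP//B3LYP-D3(BJ)/def2-SVP in the gas phase. The blind forecast of 26.0 kcal/mol for the barrier in electronic energy above the reactant at its lowest located minimum at ωB97M-V/def2-TZVP//B3LYP-D3(BJ)/def2-SVP in the gas phase came out 0.4 kcal/mol too high, which counts as a hit. On the balance between the two sides, the blind forecast of -4.0 kcal/mol for the reaction energy in electronic energy between the separate, relaxed molecules of the two sides at ωB97M-V/def2-TZVP//B3LYP-D3(BJ)/def2-SVP in the gas phase came out 1.4 kcal/mol too low, which counts as a hit.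

What does the kind of energy do to this number? With zero-point energy, going from electronic energy to electronic energy with zero-point energy at B3LYP-D3(BJ)/def2-SVP in the gas phase moves the barrier, counted from the reactant at its lowest located minimum, by 0.0 kcal/mol, which counts as about the same. The same saddle point has a barrier of 24.9 kcal/mol in enthalpy above the reactant at its lowest located minimum at ωB97M-V/def2-TZVP//B3LYP-D3(BJ)/def2-SVP in the gas phase. The harmonic treatment yields a barrier of 26.6 kcal/mol in free energy (harmonic, 1 atm) above the reactant at its lowest located minimum at ωB97M-V/def2-TZVP//B3LYP-D3(BJ)/def2-SVP in the gas phase. With the low modes treated after Grimme there stands a barrier of 26.3 kcal/mol in free energy (low modes after Grimme, 1 atm) above the reactant at its lowest located minimum at ωB97M-V/def2-TZVP//B3LYP-D3(BJ)/def2-SVP in the gas phase. The standard state of a free energy for a dissolved species is a fixed molar concentration in place of a fixed gas pressure. In that state one finds a barrier of 26.3 kcal/mol in free energy (low modes after Grimme, 1 M) above the reactant at its lowest located minimum at ωB97M-V/def2-TZVP//B3LYP-D3(BJ)/def2-SVP in the gas phase.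

What do other levels give? Side by side, on the geometries optimised at B3LYP-D3(BJ)/def2-SVP, the saddle point's and those of the minima on both sides, the barrier in electronic energy above the reactant at its lowest located minimum in the gas phase comes to 19.0 kcal/mol at B3LYP-D3(BJ)/def2-SVP, 18.3 kcal/mol at B3LYP-D3(BJ)/6-31G(d), 22.7 kcal/mol at M06-2X/6-311+G(d,p), 20.8 kcal/mol at PBE0-D3(BJ)/def2-TZVP and 25.6 kcal/mol at ωB97M-V/def2-TZVP.

What does a surrounding medium do? For toluene, going from the gas phase to the SMD (solvation model based on density) continuum model of toluene at B3LYP-D3(BJ)/def2-SVP, in electronic energy, moves the barrier, counted from the reactant at its lowest located minimum, by 1.0 kcal/mol, which counts as about the same. For acetonitrile, going from the gas phase to the SMD (solvation model based on density) continuum model of acetonitrile at B3LYP-D3(BJ)/def2-SVP, in electronic energy, lowers the barrier, counted from the reactant at its lowest located minimum, by 1.4 kcal/mol.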